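I start from the bonds in `[N-:1]=[N+:7]=[O:9].N#CC[C:8]1=[CH:2]CCCC1>>N#CC[C@:8]12CCCC[C@H:2]1[O:9][N:7]=[N:1]2`. O9-C2 forms. N1-C8 forms. Those are the two new bonds. C2-C8 drops to a single bond. O9-N7 drops to a single bond. Now I check the carbons. C8 carries the methylene group with the cyano group on it, and C2 carries one hydrogen. I walk round the new ring in the product: C2, O9, N7, N1, C8, and round to C2 again. That makes a new ring of five atoms, beside the ring of six carbons.

The step drawn here, read from left to right, is a 1,3-dipolar cycloaddition of nitrous oxide to an alkene.

At the saddle point the reacting atoms form a ring of five atoms. I settle on one set of structures. The saddle point and the minima on both sides were optimised at B3LYP-D3(BJ)/def2-SVP. Every other level I take up is a single point on those geometries.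

Two questions are open. How high is the barrier at the geometry's own level? How far does the number differ at each other level?

I begin with the geometry's own level. Here the level is B3LYP-D3(BJ)/def2-SVP in the gas phase, energies are told in electronic energy and a barrier is measured from the separated molecules, save where something else is named. For this step the calculation finds a barrier that comes to 24.7 kcal/mol in electronic energy above the separated molecules at B3LYP-D3(BJ)/def2-SVP in the gas phase. Beside it I write down a reaction energy of -7.1 kcal/mol in electronic energy between the separate, relaxed molecules of the two sides at B3LYP-D3(BJ)/def2-SVP in the gas phase.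

Next I keep the basis set and take B3LYP/def2-SVP. This single point gives a barrier that comes to 31.2 kcal/mol in electronic energy above the separated molecules at B3LYP/def2-SVP//B3LYP-D3(BJ)/def2-SVP in the gas phase. For the two sides I note a reaction energy of -0.2 kcal/mol in electronic energy between the separate, relaxed molecules of the two sides at B3LYP/def2-SVP//B3LYP-D3(BJ)/def2-SVP in the gas phase. From B3LYP-D3(BJ)/def2-SVP to B3LYP/def2-SVP//B3LYP-D3(BJ)/def2-SVP the barrier, counted from the separated molecules, rises by 6.5 kcal/mol; both barriers are in electronic energy in the gas phase.

The last level has a different functional and a different basis set. Here I arrive at a barrier that comes to 33.5 kcal/mol in electronic energy above the separated molecules at ωB97X-D/def2-TZVP//B3LYP-D3(BJ)/def2-SVP in the gas phase. The two sides stand at a reaction energy of -6.7 kcal/mol in electronic energy between the separate, relaxed molecules of the two sides at ωB97X-D/def2-TZVP//B3LYP-D3(BJ)/def2-SVP in the gas phase. From B3LYP-D3(BJ)/def2-SVP to ωB97X-D/def2-TZVP//B3LYP-D3(BJ)/def2-SVP the barrier, counted from the separated molecules, rises by 8.8 kcal/mol; both barriers are in electronic energy in the gas phase.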